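The bonds to be made and changed carry their atom labels in `Br[C:6]([CH:1]=[CH2:8])=[CH2:7].COC[CH:3]=[S:5]>>COC[C@H:3]1[CH2:8][CH:1]=[C:6](Br)[CH2:7][S:5]1`. C8-C3 and C7-S5 are the two new bonds. C8 and C7 are the terminal carbons of the chain C8, C1, C6, C7, and C3 and S5 are the two atoms of the carbon-sulfur double bond. C3-S5 drops to a single bond. C8-C1 drops to a single bond, as does C6-C7, and C1-C6 rises to a double bond. The product is a six-membered ring of C3, C8, C1, C6, C7 and S5, with bromine on C6 and the methoxymethyl group on C3. At the saddle point the reacting atoms form a ring of six atoms, in the exo arrangement. As drawn, from left to right, this step is a hetero-Diels-Alder reaction of a diene with a thiocarbonyl compound.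

One saddle point can be quoted as several numbers, all correct. How high does it stand above the two separated molecules? How far does that height move from one kind of energy to the next, and in which direction?

Throughout, unless something else is named, barriers are counted from the separated molecules and given in electronic energy, in the gas phase, at ωB97M-V/def2-TZVP//B3LYP-D3(BJ)/def2-SVP. On that footing the calculation gives a 9.8 kcal/mol barrier in electronic energy above the separated molecules at ωB97M-V/def2-TZVP//B3LYP-D3(BJ)/def2-SVP in the gas phase. Zero-point energy is the vibrational energy that a molecule retains even in its lowest vibrational state. With that term included, the step faces an 11.2 kcal/mol barrier in electronic energy with zero-point energy above the separated molecules at ωB97M-V/def2-TZVP//B3LYP-D3(BJ)/def2-SVP in the gas phase. Thermal terms come next, and enthalpy gives a 10.7 kcal/mol barrier in enthalpy above the separated molecules at ωB97M-V/def2-TZVP//B3LYP-D3(BJ)/def2-SVP in the gas phase. For free energy the calculation yields a 23.9 kcal/mol barrier in free energy (harmonic, 1 atm) above the separated molecules at ωB97M-V/def2-TZVP//B3LYP-D3(BJ)/def2-SVP in the gas phase. The treatment of the low modes comes next, and it gives a 24.9 kcal/mol barrier in free energy (low modes after Grimme, 1 atm) above the separated molecules at ωB97M-V/def2-TZVP//B3LYP-D3(BJ)/def2-SVP in the gas phase. The standard state remains as a further choice, and it can be changed for either treatment of the low modes. Harmonic modes then come with a 22.1 kcal/mol barrier in free energy (harmonic, 1 M) above the separated molecules at ωB97M-V/def2-TZVP//B3LYP-D3(BJ)/def2-SVP in the gas phase. The low-mode treatment comes with a 23.0 kcal/mol barrier in free energy (low modes after Grimme, 1 M) above the separated molecules at ωB97M-V/def2-TZVP//B3LYP-D3(BJ)/def2-SVP in the gas phase.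

Where does the step lead once the saddle point is passed? The calculation finds a reaction energy that comes to -38.9 kcal/mol in electronic energy between the minima at the two ends of the path at B3LYP-D3(BJ)/def2-SVP in the gas phase. The step shows a reaction energy that comes to -43.0 kcal/mol in electronic energy between the minima at the two ends of the path at ωB97M-V/def2-TZVP//B3LYP-D3(BJ)/def2-SVP in the gas phase.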